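Note to self: on seeing `Oc1ncc([C@H]2C=C[C@@H](C[OH:9])O2)c(O)n1.CC(C)[C:1](=O)[n+:8]1ccc(N2CCCC2)cc1.CC(C)C(=O)[O-:3]>>CC(C)[C:1](=O)[O:9]C[C@@H]1C=C[C@H](c2cnc(O)nc2O)O1.CC(C)C(=O)[OH:3].c1c[n:8]ccc1N1CCCC1` the forecaster thought that the primary hydroxyl oxygen O9 would attack the activated carbonyl carbon C1. In the drawing, H9 sits on O9 of the substrate, C1 is bonded to N8 of the cation, and O3 of the isobutyrate carries the negative charge. In kind, the step is an acyl transfer from an acyl pyridinium ion to an alcohol, with a carboxylate taking the proton.

The forecaster reasoned that the isobutyrate would act as a general base and take H9. The pyridine should leave as C1-N8 breaks. For the barrier, the forecaster pictured the reactants as a tightly bound ion pair. It reasoned that this stabilisation would be largely retained because the charges would stay close until neutral products appeared. It expected the cost to come mainly from reorganising the ion pair, pyramidalising C1 and partly breaking the hydroxyl bond. The forecaster judged the cation a strong electrophile. The pyrrolidine ring and the branched isopropyl group next to C1 should reduce its reactivity somewhat. The forecaster concluded with one figure for the barrier.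

For the geometry, the forecaster expected attack and deprotonation to be coupled at the saddle point. It reasoned that a neutral alcohol would gain nucleophilicity only as its proton moved toward the carboxylate. It argued that developing oxonium character on O9 would strongly acidify H9. The forecaster expected the proton to be well advanced toward O3, with H9-O3 only slightly longer than a normal hydroxyl bond. The forecaster expected O9-C1 to be substantially formed and clearly longer than a finished ester single bond. It reasoned that C1 would be becoming tetrahedral and that the leaving group would not have fully departed.

Now the calculation. The origin of geometries and energies is OrbMol v2 (a neural network potential). The potential approximates ωB97M-V/def2-TZVPD. The electronic energies were corrected by a small network taught on similar steps at the potential's target DFT level. The zero is the minimum on the reactant side, in gas-phase electronic energy; at the reactant end the molecules lie together as a single complex. The climb comes out as a 4.5 kcal/mol barrier. The blind forecast of 12.0 kcal/mol for the barrier came out 7.5 kcal/mol too high. Over the whole step the computation yields an energy of reaction of -17.8 kcal/mol, between the path's two minima, with the products still together as one complex. One conformer and arrangement of the partners was followed, and a lower one may exist.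

Next, the bonds. GFN2-xTB gave the Wiberg bond orders. For the bond to the departing pyridine nitrogen, the geometries give C1-N8 measuring 1.48 Å at the path's start and C1-N8 measuring 1.53 Å in the transition state. For the hydroxyl bond that the alcohol gives up, the structures have an O9-H9 separation of 1.00 Å in the path's first minimum and O9-H9 measuring 1.18 Å at the saddle. The two breaking bonds carry C1-N8 with a bond order of 0.82 and O9-H9 with a bond order of 0.43.

Now the bonds that form. The new ester link has O9-C1 with a bond order of 0.31. Its lengths are O9-C1 measuring 1.37 Å in the path's last minimum and O9-C1 measuring 1.96 Å at the saddle point. The forecast of 1.70 Å for O9-C1 proved 0.26 Å too short. The new hydroxyl bond of the acid has H9-O3 with a bond order of 0.41. Its lengths are H9-O3 measuring 0.98 Å at the product end and H9-O3 measuring 1.23 Å in the transition structure. The forecast of 1.12 Å for H9-O3 was 0.11 Å too short. Electronic energies include no zero-point energy, while a hydrogen moves in this step. The path ends with the pyridine off the carbon, and a shallow adduct in between cannot be ruled out at the reference level.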